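A: Start from the drawn reactants, `C[c:5]1[c:6](O)[cH:4][nH][c:2]1O` and `C[c:5]1[cH:6][cH:4][nH][c:2]1O`. Each is a five-membered ring with one nitrogen. C2 carries a hydroxy group, C5 a methyl group, and C4 a hydrogen.

B: And the one position that varies?

A: C6, which bears a hydroxy group in one member and a hydrogen in the other. C6 is bonded to C4 and to C5. The new bond C2-C4 forms across the ring, giving `C[C:5]1=[C:6](O)[CH:4]2N[C:2]12O` and `C[C:5]1=[CH:6][CH:4]2N[C:2]12O`. C6 itself takes no part in that new bond; it stands next to C4.

B: What would somebody say who saw only these drawings?

A: The forecaster reasoned that one further oxygen lone pair on a ring already loaded with them would lift the starting material. It thought that C6 would become an ordinary enol carbon on the way to the product, where the oxygen should help. The forecaster expected the hydroxy member to have the lower barrier. It expected the gap to stay limited, since it judged C6 to be a spectator position.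

B: Give me the convention for the energies.

A: Here it is: unless something else is named, an energy here is an electronic energy at ωB97M-V/def2-TZVP on geometries from B3LYP-D3(BJ)/def2-SVP in the gas phase, and a barrier is counted from the minimum at the reactant end of the path. On the direction, the blind forecast that the hydroxy member would have the lower barrier holds: the barrier in electronic energy above the minimum at the reactant end of the path at ωB97M-V/def2-TZVP//B3LYP-D3(BJ)/def2-SVP in the gas phase for the hydroxy member, 81.1 kcal/mol, is lower than that for the hydrogen member, 96.6 kcal/mol.

B: And the size of the difference?

A: The blind forecast of 2.0 kcal/mol for the gap by which the hydroxy member would lie below the other, both barriers taken in electronic energy above the minimum at the reactant end of the path at ωB97M-V/def2-TZVP//B3LYP-D3(BJ)/def2-SVP in the gas phase, came out 13.5 kcal/mol too small. Stated directly from the two saddle points, the barrier in electronic energy above the minimum at the reactant end of the path at ωB97M-V/def2-TZVP//B3LYP-D3(BJ)/def2-SVP in the gas phase of the hydroxy member lies 15.5 kcal/mol below that of the hydrogen member.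

B: Where does each step end?

A: In the calculation, the reaction energy in electronic energy between the minima at the two ends of the path at ωB97M-V/def2-TZVP//B3LYP-D3(BJ)/def2-SVP in the gas phase for the hydrogen member, 70.4 kcal/mol, is higher than that for the hydroxy member, 64.3 kcal/mol.

B: Then the position of each saddle point along its path.

A: For one member, the transition state of the hydroxy member is central. For the other, the transition state of the hydrogen member is early.

B: I want the charges on the two atoms that join. What do the words mean here?

A: As a definition, bond orders are Wiberg bond orders in the IAO basis and charges are IAO charges, at B3LYP-D3(BJ)/def2-SVP. Take C2, the carbon with the hydroxy group that both members share: the charge on C2 at the transition state of the hydrogen member, 0.43 e, and that at the transition state of the hydroxy member, 0.41 e, are about the same.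

B: Now C4, the neighbour of the varied position.

A: There the computed populations differ: the charge on C4 at the transition state of the hydrogen member, -0.26 e, is more positive than that at the transition state of the hydroxy member, -0.34 e.

B: Does the charge on C4 go along with the barrier in this pair?

A: In this pair the lower barrier in electronic energy above the minimum at the reactant end of the path at ωB97M-V/def2-TZVP//B3LYP-D3(BJ)/def2-SVP in the gas phase goes with the more negative charge on C4 at the transition state.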